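The forecaster could see the two drawn structures, the list of bonds that change, and nothing that a computer had produced: no length, no energy, no bond order. The reactant is `[H]/[N:6]=[CH:1]\[CH:8]=[C:9](/N)O`, an open chain in which N6 is doubly bonded to C1, C1 is singly bonded to C8, and C8 is doubly bonded to C9, the carbon that carries the amino and the hydroxyl group. The product is `N[C@@:9]1(O)[NH:6][CH:1]=[CH:8]1`, a four-membered ring. Between the two drawings C9-N6 forms, C9-C8 drops to a single bond, C8-C1 rises to a double bond, and C1-N6 drops to a single bond.

The forecaster reasoned that the open chain is stabilised by donation from the amino and hydroxyl groups through the double bond into the imine. It reasoned that closing the ring would give up all of this conjugation, and that the small ring would cost energy on top. The product should therefore sit well above the reactant, in the forecaster's view. The forecaster thought that the two groups on C9 make that carbon a poor partner for the nitrogen lone pair. It also expected two things to ease the closure: the nitrogen could use its in-plane lone pair, and the two groups on C9 should help the ring to open again. The gap between product and transition state was therefore expected to be smaller than for the unsubstituted ring. The forecaster built its barrier by stacking that expected gap on the expected energy of the product. With the product so high, the forecaster argued that the transition state should look like the ring, with C9 twisted and pyramidalised, and that the new bond should be fairly short for a closure of this kind.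

Bond orders (Wiberg, IAO basis) and IAO charges are ours, at B3LYP-D3(BJ)/def2-SVP on the geometries of the RGD1 data set. The saddle point and the energies are that set's own: electronic energies at B3LYP-D3/TZVP in the gas phase, each side as the set optimised it. The set assigned the saddle point to this reaction with a trained classifier, and it reports no path followed from it at a DFT level.

The new bond comes up for inspection at the saddle point, where the optimised structure has a C9-N6 distance of 2.03 Å at the transition state. On this length, the forecast of 2.02 Å for C9-N6 came out 0.01 Å too short, which counts as a hit. The bond orders there show C9-N6 with a bond order of 0.45, and around the ring of four reacting atoms C9-C8 with a bond order of 1.07, C8-C1 with a bond order of 1.56 and C1-N6 with a bond order of 1.39. As a share of the change between the two sides, C9-N6 has made 49% of its change in bond order. The blind forecast that the transition state would be late does not hold: the transition state is central.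

Now the energies. For the closure as a whole the calculation finds a reaction energy that comes to 30.9 kcal/mol. Opening the ring again has a reverse barrier of 11.0 kcal/mol above the product. The closure itself has a barrier of 41.8 kcal/mol above the reactant. Set against that number, the blind forecast of 45.0 kcal/mol for the barrier came out 3.2 kcal/mol too high.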